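The ring of atoms in which the bonds change can be traced through the labels of the reaction, `C[C:6](C)=[S+:9][O-:3].C[C:4]#[C:8]c1cccc(F)c1>>C[C:6]1(C)[S:9][O:3][C:8](c2cccc(F)c2)=[C:4]1C`. At the transition state the reacting atoms form a ring of five atoms: C6, S9 and O3 of one partner, C4 and C8 of the other.

What does each partner bring to that ring? In `C[C:6](C)=[S+:9][O-:3]`, C6 carries two methyl groups and is doubly bonded to S9, and S9 carries O3. S9 is drawn with a plus sign and O3 with a minus sign, so C6, S9 and O3 make a chain of three atoms with a carbon at one end and an oxygen at the other. `C[C:4]#[C:8]c1cccc(F)c1` is an alkyne: C4 carries a methyl group, C8 carries a fluorophenyl ring with the fluorine meta to the alkyne, and C4 and C8 share a triple bond.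

Which ends meet? The labels pair C6 with C4 and O3 with C8. Two bonds form, C6-C4 and O3-C8, and each joins one end of the chain to one alkyne carbon.

What becomes of the bonds already there? C6-S9 drops to a single bond. C4-C8 drops to a double bond. S9-O3 is drawn as a single bond on both sides of the arrow.

What does the product look like? In `C[C:4]1=[C:8](c2cccc(F)c2)[O:3][S:9][C:6]1(C)C` the closed ring runs from C6 to S9, O3, C8, C4 and back to C6. C6 still bears both methyl groups. C4 and C8 are the doubly bonded pair, C4 with its methyl group, C8 with its fluorophenyl ring and O3. The plus and minus signs of the starting structure are gone, and S9 stands between C6 and O3 with two single bonds.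

How high is the saddle point on the way from these partners to this ring?

No structure was relaxed in a solvent: each number there rests on single points at the gas-phase geometries and is set against the gas phase; energies are electronic, at B3LYP-D3(BJ)/def2-SVP, the barrier counted from the complex of the two partners; 0.5 kcal/mol or less counts as about the same. The calculation gives the addition a barrier of 22.4 kcal/mol in the gas phase. In acetonitrile the conductor-like model raises the barrier by 1.9 kcal/mol and SMD raises it by 1.8 kcal/mol. In toluene the conductor-like model raises the barrier by 1.0 kcal/mol and SMD raises it by 0.9 kcal/mol. Of the two solvents in the conductor-like model, acetonitrile gives the higher barrier, by 0.9 kcal/mol.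

By charge is meant the IAO charge. The labelled atoms are C6, S9 and O3 of `C[C:6](C)=[S+:9][O-:3]` and C4 and C8 of `C[C:4]#[C:8]c1cccc(F)c1`; at them C6-C4 and O3-C8 form, C6-S9 drops to a single bond, C4-C8 drops to a double bond, and S9-O3 is drawn single on both sides. The labelled atoms bear 0.39 e less charge, whatever its sign, at the transition state than at the reactant end of the path. Take 100 steps computed alike whose labelled atoms bear over 0.10 e less charge, signs aside, at the transition state: acetonitrile in the conductor-like model lowers the barrier in 31 of them, leaves it about the same in 35 and raises it in 34; this step is among the 34 with the higher barrier; in SMD acetonitrile raises this step's barrier. The def2-SVP basis is too small for the bonds of oxidised sulfur. B3LYP-D3(BJ)/def2-SVP puts this step's gas-phase barrier too low: on the same geometries ωB97M-V/def2-TZVP gives 29.8 kcal/mol.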